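`N[C:9](=[CH2:5])/[C:12](O)=[CH:1]\O>>N[C:9]1=[C:12](O)[C@@H:1](O)[CH2:5]1` is the first reaction and `C[CH:10]=[C:8]=O.[N-:6]=[N+:7]=[O:11]>>C[CH:10]1[N:6]=[N:7][O:11][C:8]1=O` is the second reaction. Which barrier stands higher, that of the substituted butadiene closing to a cyclobutene or that of methylketene adding nitrous oxide, and how does the gap between the two move from electronic energy to free energy?

Start with the left side of the first reaction. It is one open chain of four carbons, read from end to end as C5, C9, C12, C1. The drawing has double bonds at C9-C5 and C12-C1, with a single bond between C9 and C12: a butadiene. Three groups hang on that chain: an amino group on C9, a hydroxyl group on C12 and another hydroxyl group on C1. C1 also carries one hydrogen. C5 is a bare methylene end, with two hydrogens and no substituent. Nothing on the chain carries a formal charge.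

Now the right side. C1 and C5, the two ends of the chain, are joined: C1-C5 forms. That new bond closes the ring, and the ring has four atoms, C1, C5, C9 and C12. C12-C1 drops to a single bond, C9-C5 drops to a single bond, and C12-C9 rises to a double bond. So the two double bonds of the chain have become one double bond, inside the ring, between the amino-bearing C9 and the hydroxyl-bearing C12. C1 now has four different neighbours: its hydrogen, its hydroxyl oxygen, C12 and C5. The product drawing gives it a defined configuration, a stereocentre that the open chain lacks. C5 is now a ring methylene. Count the atoms on both sides and they come out equal: reactant and product are isomers. At the transition state the reacting atoms form a ring of four atoms.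

The second reaction starts from two separate molecules. One is methylketene: C10 carries a methyl group and a hydrogen and is double-bonded to C8, and C8 is double-bonded to an oxygen that bears no label. The other is nitrous oxide, drawn as the three-atom chain N6, N7, O11 with double bonds at N7-N6 and O11-N7. Formal charges sit on it, minus on N6 and plus on N7, and the molecule is neutral overall.

Two bonds form in the step. C10-N6 forms, tying the methyl-bearing carbon to the terminal nitrogen. C8-O11 forms, tying the carbonyl carbon to the oxygen of nitrous oxide. C10-C8 drops to a single bond, and O11-N7 drops to a single bond. The drawing has a double bond between N6 and N7 on both sides of the arrow. Read around the product, the ring goes C10, N6, N7, O11, C8 and back to C10: five atoms, two of them nitrogen and one oxygen. C8 keeps its double bond to the unlabelled oxygen, now a carbonyl group on the ring, flanked by O11 and C10. C10 keeps its methyl group and its hydrogen and is now bonded to N6 and C8 as well: four different neighbours again, with no configuration drawn. The formal charges of nitrous oxide are gone in the product. At the transition state the reacting atoms form a ring of five atoms.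

Side by side, then. Both reactions make a ring, and each ends as one molecule. In both, the groups already on the carbons come through untouched: the amino group and the two hydroxyl groups in the first reaction, the methyl group in the second reaction. The differences are plain too. The first ring is all carbon; the second ring holds nitrogen and oxygen. The first reaction makes one new bond within a single chain; the second reaction makes two new bonds between two partners. The two partners of the ketene pair are each drawn with two double bonds sharing a central atom, C8 in one and N7 in the other. The butadiene's double bonds are separated by the single bond between C9 and C12.

Back to the left-hand sides of the two arrows: two molecules go into the second reaction, one into the first reaction; in neither is a hydrogen among the atoms whose bonds form or break.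

The level is ωB97M-V/def2-TZVP on geometries from B3LYP-D3(BJ)/def2-SVP in the gas phase throughout; the first reaction's barriers are counted from the minimum at the reactant end of the path, the second's from the separated molecules. Temperature 298.15 K; zero-point and thermal terms from a frequency calculation at B3LYP-D3(BJ)/def2-SVP.

For the first reaction, in kcal/mol: 46.5 in electronic energy, 45.4 with zero-point energy, 45.1 as an enthalpy, 45.6 as a free energy (harmonic, 1 atm), 45.6 as a free energy (low modes after Grimme, 1 M).

For the second reaction, in kcal/mol: 32.1 in electronic energy, 32.9 with zero-point energy, 32.1 as an enthalpy, 42.9 as a free energy (harmonic, 1 atm), 41.5 as a free energy (low modes after Grimme, 1 M).

The butadiene goes in alone, while methylketene and nitrous oxide go in as a pair. At 298.15 K a move of the standard state from 1 atm to 1 M takes 1.9 kcal/mol (RT ln 24.46) off a free-energy barrier where two molecules become one saddle point, as in the second reaction; where one species goes in, as in the first reaction, it changes nothing. What is left of the last step once the standard state is set aside, about -0.1 in the first reaction and about +0.4 kcal/mol in the second, is the low modes' treatment after Grimme.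

Putting the cyclobutene closure beside the nitrous oxide addition, in electronic energy the first reaction's barrier is the higher by 14.4 kcal/mol, in free energy (low modes after Grimme, 1 M) by 4.1 kcal/mol: the gap has shrunk by 10.3 kcal/mol.

On one side stands a chain of four carbons closing on itself, on the other a ketene taking up nitrous oxide. Zero-point energy gives -1.9, the step to enthalpy +0.5, the step to free energy -10.3 and the last step +1.4 kcal/mol to the first reaction's barrier less the second's: in sum -10.3 kcal/mol, from +14.4 kcal/mol in electronic energy to +4.1 kcal/mol in free energy (low modes after Grimme, 1 M); a plus raises the first reaction's barrier against the second's. The largest of the four parts is that of the step to free energy; the parts of the step to free energy and of the last step have opposite signs.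

With the ketene pair in one column and the lone butadiene in the other: from enthalpy to free energy (harmonic, 1 atm) the second reaction's barrier shifts by +10.8 and the first reaction's by +0.5 kcal/mol; 10.3 kcal/mol lies between the two steps, and the higher one is the second reaction's.

The butadiene is one molecule, and it is still one structure at its saddle point. Of the first reaction's step of +0.5 kcal/mol from enthalpy to free energy (harmonic, 1 atm), translation gives 0.0, rotation 0.0, the vibrations +0.5 kcal/mol.

Methylketene and nitrous oxide are two molecules that are one structure at the saddle point, with C10-N6 and C8-O11 as the forming bonds. Of the second reaction's step of +10.8 kcal/mol from enthalpy to free energy (harmonic, 1 atm), translation gives +10.6, rotation +3.1, the vibrations -2.9 kcal/mol.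

Setting the pair next to the lone chain, of the two steps from enthalpy to free energy, the motion of whole molecules (translation and rotation) gives +13.7 in the second reaction and 0.0 kcal/mol in the first reaction: in the second reaction the vibrations give back a part of what the lost motion costs.

For this pair of reactions, the step from enthalpy to free energy is the higher for the reaction from two molecules, as in 100 of 100 pairs of this kind.

At the saddle point the two partners are one structure: what were free motions of two whole molecules are vibrations of one; that costs entropy, and so free energy at 298.15 K.

Returning to the two drawings, adding zero-point energy moves the first reaction's barrier by -1.1 and the second reaction's by +0.8 kcal/mol: the first reaction's step is the lower by 1.9 kcal/mol.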